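Two paths start from one skeleton, drawn as `c1ccc([C:5]2=[N:9][C@@H:4](c3ccccn3)[CH2:6]2)cc1` on the E-imine path and as its mirror image `c1ccc([C:5]2=[N:9][C@H:4](c3ccccn3)[CH2:6]2)cc1` on the Z-imine path. The ring in this skeleton has four members: three carbon atoms and one nitrogen atom. C5 carries the phenyl group and is double-bonded to N9. N9 is singly bonded to C4, and C4 carries the pyridine ring, attached through the ring carbon beside the pyridine nitrogen. C6, the methylene carbon, links C4 to C5. C4 is the one stereocentre, and the two drawings have opposite configurations there, but the choice of mirror image is arbitrary: either enantiomer can take either path.

In the ring opening, C6-C4 breaks. C6-C5 rises to a double bond and N9-C4 rises to a double bond, while C5-N9 drops to a single bond. The open chain has the methylene end and the phenyl group on C5, the pyridine ring on C4, and N9 linking C5 and C4. The list of changing bonds is the same on both paths. What differs is the name of the imine at N9-C4: the E-imine `C=C(/N=C/c1ccccn1)c1ccccc1` on one path and the Z-imine `C=C(/N=C\c1ccccn1)c1ccccc1` on the other.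

Questions stand open. How high is the barrier on each path? Where does each transition state lie between ring and chain? What separates the two transition states, and how do the two products compare in energy?

For the atoms and bonds at these saddle points, bond orders are Wiberg bond orders in the IAO basis and charges are IAO charges, at B3LYP-D3(BJ)/def2-SVP. On position along the path, the transition state is central in both paths. For the heights, the level is ωB97M-V/def2-TZVP//B3LYP-D3(BJ)/def2-SVP in the gas phase and the energies are given in electronic energy, unless something else is named; a barrier is counted from the reactant at its lowest located minimum. Between the two imines, from the Z-imine path to the E-imine path the barrier in electronic energy above the reactant at its lowest located minimum at ωB97M-V/def2-TZVP//B3LYP-D3(BJ)/def2-SVP in the gas phase goes down by 6.5 kcal/mol, from 39.2 kcal/mol to 32.7 kcal/mol. The E-imine path is favoured over the Z-imine path, of the paths computed.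

What separates the two transition states at the reacting atoms? The two paths are about the same in the share of its change in bond order that C6-C4 has made and the charge on C6, all at the transition state. C4 is the next atom to ask about. The E-imine path shows a charge of 0.04 e on C4 at the E-imine transition state, and the Z-imine path shows a charge of 0.06 e on C4 at the Z-imine transition state.

Then come the ends of the two paths. From ring to open chain, the reaction energy in electronic energy between the separate, relaxed molecules of the two sides at ωB97M-V/def2-TZVP//B3LYP-D3(BJ)/def2-SVP in the gas phase on the Z-imine path, 3.5 kcal/mol, is higher than that on the E-imine path, -1.3 kcal/mol. One further comparison of the two barriers remains: the barrier in electronic energy above the reactant at its lowest located minimum at B3LYP-D3(BJ)/def2-SVP in the gas phase on the E-imine path, 28.5 kcal/mol, is lower than that on the Z-imine path, 34.7 kcal/mol.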